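`C[C:4](C)=[C:8](N)/[N:6]=[C:1](\C)N`

Four bonds have to change, and one of them is new. C1-C4 forms between the two ends of the chain C4, C8, N6, C1. C8-C4 drops to a single bond. C8-N6 rises to a double bond. C1-N6 drops to a single bond. Nothing here breaks outright: the other three changes are changes of order between atoms that stay bonded.

As drawn, the reaction is `C[C:4](C)=[C:8](N)/[N:6]=[C:1](\C)N>>C[C:4]1(C)[C:8](N)=[N:6][C:1]1(C)N`. The reactant has two double bonds, one between C4 and C8, the other between N6 and C1. The product has one double bond, between C8 and N6. C4 carries two methyl groups on both sides of the arrow, C8 carries an amino group, and C1 carries a methyl group and an amino group. Every atom of the reactant is still there in the product, so this is a ring closure and nothing leaves. The new ring holds four atoms. C1 and C4 each go from three neighbours to four, while C8 keeps three and N6 keeps two.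

Does the drawing's single arrow stand for one stage on the path, or for several? The path runs in one stage.

The next question concerns the place of the transition state among the bond changes, and for that the path needs its measures. The level is B3LYP-D3(BJ)/def2-SVP in the gas phase and the energies are given in electronic energy, unless something else is named; a barrier is counted from the minimum at the reactant end of the path. Throughout, bond orders are Wiberg bond orders in the IAO basis and charges are IAO charges. Where, then, does the transition state lie? The transition state comes at 49% of the stretch of the path in which the bonds change, and judged by how far the bond changes have come, the transition state is central.

What is there to look at in the molecule at that place? The reacting atoms form a ring of four atoms there, and the pair to watch is C1 and C4, the two atoms that start out unbonded. At 49% of the stretch of the path in which the bonds change the electronic energy at B3LYP-D3(BJ)/def2-SVP in the gas phase is 32.5 kcal/mol above the minimum at the reactant end of the path, with C1-C4 at 2.19 Å (bond order 0.41).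

How high is the step as a whole? The path has a barrier of 32.5 kcal/mol in electronic energy above the minimum at the reactant end of the path at B3LYP-D3(BJ)/def2-SVP in the gas phase. Right beside it stands a barrier of 32.9 kcal/mol in electronic energy above the minimum at the reactant end of the path at ωB97M-V/def2-TZVP//B3LYP-D3(BJ)/def2-SVP in the gas phase.

Where along the stretch does the new bond reach the midpoint of its change? C1-C4 is half changed at 54% of the stretch of the path in which the bonds change.

And how do C1 and C4 stand on the far side of the transition state, at the last point worth a look? At 99% of the stretch of the path in which the bonds change the electronic energy at B3LYP-D3(BJ)/def2-SVP in the gas phase is 17.6 kcal/mol above the minimum at the reactant end of the path, with C1-C4 at 1.68 Å (bond order 0.84). The point at 99% of that stretch is not the path's end: its energy stands 5.7 kcal/mol above the minimum at the product end of the path. The calculation gives an 11.9 kcal/mol reaction energy in electronic energy between the minima at the two ends of the path at B3LYP-D3(BJ)/def2-SVP in the gas phase.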